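`C1O[CH2:7][CH2:8][CH2:4][CH:9]=[CH:5]1`

Six reacting atoms, H7, C7, C8, C4, C9 and C5, make up the ring at the saddle point of this step: `C1O[CH2:7][CH2:8][CH2:4][CH:9]=[CH:5]1>>C(O[CH:7]=[CH2:8])[CH2:5][CH:9]=[CH2:4]`. The steps of one class all share one pattern of changing bonds between the same elements; in this step a carbon-hydrogen bond forms, a carbon-carbon bond breaks, a carbon-hydrogen bond breaks, two carbon-carbon single bonds become double bonds and a carbon-carbon double bond becomes a single bond; the members are steps that start from one molecule, taken from two public data sets and computed anew. For the class it counts which bonds change and which of them share an atom, nothing else in the molecule; no member has more than 10 non-hydrogen atoms.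

The reactant, `[CH:9]1=[CH:5]CO[CH2:7][CH2:8][CH2:4]1`, is a seven-membered ring of six carbons and one oxygen, with C5-C9 as its one double bond. Read from the oxygen, the ring runs C7, C8, C4, C9, C5 and then an unlabelled methylene carbon bonded back to the oxygen. C7 carries the oxygen, H7 and a second hydrogen. C8 and C4 are plain methylene carbons, bonded to each other, and C4 is also bonded to the alkene carbon C9. C9 and C5 each bear one hydrogen and no other group. H7 changes carbon: C7-H7 breaks and C5-H7 forms. C5-C9 drops to a single bond, and C9-C4 rises to a double bond. C8-C4 breaks, which opens the seven-membered ring, and C8-C7 rises to a double bond. The product, `[CH2:4]=[CH:9][CH2:5]CO[CH:7]=[CH2:8]`, is an open-chain ether: new on the oxygen is a vinyl group of C7 and C8, and new at the end of its other arm is a terminal alkene of C9 and C4, with C5 now a methylene carbon bearing the former H7.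

Both barriers count from the minimum at the reactant end of the path, at B3LYP-D3(BJ)/def2-SVP, with geometries and harmonic frequencies of that level, as an ideal gas at 298.15 K and 1 atm; in this class one molecule passes through the saddle point. To reach a free energy of activation the electronic barrier is corrected for zero-point energy, for thermal enthalpy and, through minus the temperature times its change, for entropy. In electronic energy the barrier is 64.4 kcal/mol, in free energy 59.5 kcal/mol: this step's correction comes to -4.9 kcal/mol. The class is counted over 41 steps: their median correction is -3.9 kcal/mol, and four in five of them fall between -5.4 kcal/mol and -2.7 kcal/mol; the step told here lies inside that range. A margin of 1.5 kcal/mol around the electronic barrier less 3.9 kcal/mol took in at least four in five of these steps: keep it for a further step. Here: 64.4 kcal/mol less 3.9 kcal/mol leaves 60.5 kcal/mol, against 59.5 kcal/mol computed: 1.0 kcal/mol apart, inside the margin.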